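I start with what is drawn. The dipole is `N#C[C:6]#[N+:3][O-:5]`: C6 carries a cyano group, then come N3 and O5, with formal charges plus on N3 and minus on O5. The alkene is `[CH2:8]=[C:1](CO)C(=O)OC`: C8 is a bare methylene end, and C1 bears both the methyl ester group and the hydroxymethyl group. The product is `COC(=O)[C@:1]1(CO)[CH2:8][C:6](C#N)=[N:3][O:5]1`, so a ring has to close. C6-C8 forms. O5-C1 forms. C8-C1 drops to a single bond, and C6-N3 drops from a triple to a double bond. The reacting atoms form a ring of five atoms at the transition state, with the ester carbonyl group s-trans to the reacting C8-C1 double bond.

What would I expect for the climb? The forecaster reasoned that the cyano group leaves the dipole short of electrons and that the ester does the same to the alkene. It thought this pairing badly matched, so the barrier should sit above that of a richer alkene. It also expected an extra cost for oxygen approaching a carbon that already carries two groups. For the reaction energy, the forecaster reasoned that trading two pi bonds for two sigma bonds should release much energy, and it assumed that the cyano group would change this hardly at all.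

Now I need a convention: energies are given in electronic energy at ωB97M-V/def2-TZVP//B3LYP-D3(BJ)/def2-SVP in the gas phase, unless something else is named, and a barrier is counted from the separated molecules. With that fixed, the saddle point stands at a 10.6 kcal/mol barrier in electronic energy above the separated molecules at ωB97M-V/def2-TZVP//B3LYP-D3(BJ)/def2-SVP in the gas phase. On the height of the climb, the blind forecast of 13.5 kcal/mol for the barrier in electronic energy above the separated molecules at ωB97M-V/def2-TZVP//B3LYP-D3(BJ)/def2-SVP in the gas phase lies 2.9 kcal/mol over the calculated value. The ring closure itself comes out as a -52.3 kcal/mol reaction energy in electronic energy between the separate, relaxed molecules of the two sides at ωB97M-V/def2-TZVP//B3LYP-D3(BJ)/def2-SVP in the gas phase. The blind forecast of -37.0 kcal/mol for the reaction energy in electronic energy between the separate, relaxed molecules of the two sides at ωB97M-V/def2-TZVP//B3LYP-D3(BJ)/def2-SVP in the gas phase lies 15.3 kcal/mol over the calculated value.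

I change the kind of energy, one step at a time. Zero-point energy comes next: going from electronic energy to electronic energy with zero-point energy at B3LYP-D3(BJ)/def2-SVP in the gas phase moves the barrier, counted from the separated molecules, by 0.1 kcal/mol, which counts as about the same. Then the thermal terms: going from electronic energy to enthalpy at B3LYP-D3(BJ)/def2-SVP in the gas phase moves the barrier, counted from the separated molecules, by 0.2 kcal/mol, which counts as about the same. The free energy is the next stop, and I find a 21.5 kcal/mol barrier in free energy (harmonic, 1 atm) above the separated molecules at ωB97M-V/def2-TZVP//B3LYP-D3(BJ)/def2-SVP in the gas phase. Treating the low modes differently, I get a 22.2 kcal/mol barrier in free energy (low modes after Grimme, 1 atm) above the separated molecules at ωB97M-V/def2-TZVP//B3LYP-D3(BJ)/def2-SVP in the gas phase. The standard state of a dissolved species is a fixed reference concentration of one mole per litre in place of a reference gas pressure. In that state the same saddle point reads as a 20.3 kcal/mol barrier in free energy (low modes after Grimme, 1 M) above the separated molecules at ωB97M-V/def2-TZVP//B3LYP-D3(BJ)/def2-SVP in the gas phase.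

One choice remains, the zero. The two partners can meet in a complex, and from there the calculation finds a 14.5 kcal/mol barrier in electronic energy above the complex of the two partners at ωB97M-V/def2-TZVP//B3LYP-D3(BJ)/def2-SVP in the gas phase.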